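`CC(C)C[C:1](=[CH2:9])[N-:4][N+:3]#[C:5]C`

The one bond to be made is C5-C9, and none has to be broken outright, as the drawn reaction has it: `CC(C)C[C:1](=[CH2:9])[N-:4][N+:3]#[C:5]C>>CC(C)C[C:1]1=[N:4][N:3]=[C:5](C)[CH2:9]1`.

As drawn, from left to right, this step is a 1,5-electrocyclisation of an N-vinyl nitrile imine.

On the left stands an open chain with no ring, carrying formal charges on two neighbouring nitrogens: N4 is negative and N3 is positive, and the molecule as a whole is neutral. N3 is triply bonded to C5, and C5 carries a methyl group. C1 carries an isobutyl group and is double-bonded to C9, an unsubstituted methylene end with two hydrogens. On the right stands a five-membered ring of C1, N4, N3, C5 and C9, with its two nitrogens adjacent and no formal charge on any atom. C5-C9 forms and closes that ring, joining the unsubstituted carbon to the carbon that bears the methyl group. C1-C9 drops to a single bond. N4-C1 rises to a double bond, and C1 thereby changes the partner of its double bond from C9 to N4. C5-N3 goes from a triple bond to a double bond. Every atom on the left reappears on the right, and nothing leaves or joins.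

In this class one molecule becomes another; a single level serves throughout, B3LYP-D3(BJ)/def2-SVP in the gas phase, for geometries and harmonic frequencies too; for both reaction energies the reactant side's energy is taken off the product side's: a difference between the reactant and the product, each at its lowest located minimum. A correction of +1.4 kcal/mol leads from this step's reaction energy of -39.5 kcal/mol in electronic energy to -38.1 kcal/mol with zero-point energy. Every vibration keeps some energy even at absolute zero, its zero-point energy; no molecule is gained or lost here, so the correction reflects stiffer or softer vibrations, not more or fewer of them. Across all classes, over 14,077 computed steps in which one molecule becomes another (none larger than 26 non-hydrogen atoms), around a median of 0.0 kcal/mol, four in five of the corrections lie from -0.9 kcal/mol to +1.8 kcal/mol; so a step of no known class is estimated by its electronic reaction energy unchanged, with 1.8 kcal/mol as the margin. For the 133 steps counted in this class alone the correction has a median of +1.5 kcal/mol and spans +1.2 kcal/mol to +1.7 kcal/mol in four cases of five; this step's own correction lies inside that range. On a further step of the class the estimate of the reaction energy with zero-point energy is its electronic reaction energy plus 1.5 kcal/mol, give or take 0.3 kcal/mol (how far that range reaches from its median); it is the correction's spread that the margin measures: how accurate the reaction energy is at this level is another matter. Worked on this step, the rule by the count of molecules keeps -39.5 kcal/mol; computed: -38.1 kcal/mol; 1.4 kcal/mol apart, inside the count's margin of 1.8 kcal/mol. The class's rule, worked likewise: -39.5 kcal/mol plus 1.5 kcal/mol gives -38.0 kcal/mol, 0.1 kcal/mol from the computed -38.1 kcal/mol, inside the class's margin of 0.3 kcal/mol; on this step the class's rule is the closer of the two. This step's electronic reaction energy is better taken from ωB97M-V/def2-TZVP, which on the same geometries gives -50.6 kcal/mol.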